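What happens, bond by bond, when this trifluoromethyl ketone closes on itself?

Let us begin with the drawing, `O=C(C(F)(F)F)/[C:6](=[CH:5]\CCC[CH:7]=[CH2:8])[CH:9]=[CH2:4]>>O=C(C(F)(F)F)[C:6]1=[CH:9][CH2:4][CH2:8][C@H:7]2CCC[C@@H:5]21`. Look at what sits on the reacting atoms. C6 carries the carbonyl of the trifluoromethyl ketone, and it is joined to C5 by a double bond and to C9 by a single bond. C9 is double-bonded to C4, a methylene end. C5 carries a chain of three methylene groups, and that chain ends at C7, which is double-bonded to C8, another methylene end. Two bonds form, C5-C7 and C4-C8. C6-C9 rises to a double bond, while C5-C6, C9-C4 and C7-C8 each drop to a single bond.

The step drawn here, read from left to right, is an intramolecular Diels-Alder reaction. The calculated path is the trans one: the ring fusion at the saddle point is trans.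

What would one predict from the structures alone? The forecaster reasoned that the trifluoromethyl ketone would leave the diene electron poor against a plain alkene, and it judged that pairing mediocre. It expected the short tether and the trans fusion to push the barrier up. The forecaster reasoned that the tether would pull C5 and C7 toward each other, so C5-C7 should change before C4-C8. It expected a central transition state, with both new bonds partly made and neither complete. It pictured one concerted step through one transition state, with no intermediate.

Now to the calculation, where the level is B3LYP-D3(BJ)/def2-SVP in the gas phase, the energies are given in electronic energy and a barrier is counted from the minimum at the reactant end of the path, unless something else is named. Here by bond order is meant the Wiberg bond order in the IAO basis. Take C5-C7 and C4-C8 as the two bonds to watch. The point at 4% of the stretch of the path in which the bonds change has an electronic energy at B3LYP-D3(BJ)/def2-SVP in the gas phase of 7.8 kcal/mol above the minimum at the reactant end of the path, with 2.59 Å for C5-C7 (bond order 0.07), 2.78 Å for C4-C8 (0.05).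

Where does the transition state lie? The transition state comes at 46% of the stretch of the path in which the bonds change. Read C5-C7 and C4-C8 again at that saddle point. The point at 46% of the stretch of the path in which the bonds change has an electronic energy at B3LYP-D3(BJ)/def2-SVP in the gas phase of 17.4 kcal/mol above the minimum at the reactant end of the path, with 2.16 Å for C5-C7 (bond order 0.39), 2.32 Å for C4-C8 (0.34).

How far have the two forming bonds come by then? The blind forecast that the transition state would be central does not hold: the two forming bonds have made 36% of their change in bond order at the transition state, on average: by that measure (under 40% early, over 60% late) it is early; where it lies on the way, in per cent of the stretch, is another measure.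

Do C5-C7 and C4-C8 change one after the other? C5-C7 is half changed at 53% of the stretch of the path in which the bonds change, and C4-C8 is half changed at 55% of that stretch. The blind forecast that C5-C7 would change before C4-C8 along the path stays open: the calculation does not settle it.

How high is the climb to the saddle point? The calculation gives a 22.1 kcal/mol barrier at ωB97M-V/def2-TZVP//B3LYP-D3(BJ)/def2-SVP in the gas phase, in electronic energy, above the minimum at the reactant end of the path. Next to it stands a 17.4 kcal/mol barrier at B3LYP-D3(BJ)/def2-SVP in the gas phase, in electronic energy, above the minimum at the reactant end of the path. The blind forecast of 23.0 kcal/mol for the barrier in electronic energy above the minimum at the reactant end of the path at B3LYP-D3(BJ)/def2-SVP in the gas phase proved 5.6 kcal/mol too high.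

And the form of the path? The blind forecast that the path would run in one stage holds: the path runs in one stage.

At 46% of the stretch of the path in which the bonds change, the path is not yet at its end: the energy there lies 56.5 kcal/mol above the minimum at the product end of the path. The step as a whole has a -39.1 kcal/mol reaction energy at B3LYP-D3(BJ)/def2-SVP in the gas phase, in electronic energy, between the minima at the two ends of the path.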